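`[CH:6]#[N+:3][O-:2].COC(=O)[C:9]1=[CH:1]C(=O)C=CC1=O`

I start with the bonds. C6-C1 has to form and O2-C9 has to form, and the step as drawn is `[CH:6]#[N+:3][O-:2].COC(=O)[C:9]1=[CH:1]C(=O)C=CC1=O>>COC(=O)[C@:9]12C(=O)C=CC(=O)[C@H:1]1[CH:6]=[N:3][O:2]2`. I find no bond that breaks outright in that drawing.

I read the left side now. `[CH:6]#[N+:3][O-:2]` is a chain of three heavy atoms. C6 carries one hydrogen and a triple bond to N3, and N3 is bonded to O2. N3 has the positive formal charge and O2 the negative one. `COC(=O)[C:9]1=[CH:1]C(=O)C=CC1=O` is a six-membered ring with two ring ketones. C1 and C9 are joined by a double bond, and each of them has a ketone carbon as its ring neighbour. C1 carries a hydrogen. C9 carries the ester group. The ring also holds a second carbon-carbon double bond, and it stays as drawn.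

Now I pair the ends. C6 goes to C1, the carbon with the hydrogen. O2 goes to C9, the carbon with the ester group. C1-C9 drops to a single bond. C6-N3 is drawn triple on the left and double on the right. C9 then has bonds to O2, C1, a ketone carbon and the ester carbon. The right side, `COC(=O)[C@@:9]12[O:2][N:3]=[CH:6][C@@H:1]1C(=O)C=CC2=O`, has a new five-membered ring fused to the six-membered one. N3 and O2 carry no formal charge there.

The step drawn here, read from left to right, is a 1,3-dipolar cycloaddition of a nitrile oxide to an alkene.

I fix my terms now. The level is B3LYP-D3(BJ)/def2-SVP in the gas phase, the energies are given in electronic energy and a barrier is counted from the complex of the two partners, unless something else is named. The bond orders are of Wiberg's kind, in the IAO basis.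

I go to the contacts C6-C1 and O2-C9. At 1% of the stretch of the path in which the bonds change, the electronic energy at B3LYP-D3(BJ)/def2-SVP in the gas phase is 4.9 kcal/mol above the complex of the two partners, with C6-C1 at 2.51 Å (bond order 0.07), O2-C9 at 2.61 Å (0.05).

Where does the transition state lie? The transition state lies at 30% of the stretch of the path in which the bonds change. And judged by bond order, is it early or late? At the transition state the two forming bonds stand, on average, at 27% of their change in bond order; under 40% counts as early and over 60% as late, so it is early; the per cent of the stretch measures something else, the place on the way.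

How high is the barrier? The calculation gives a 10.9 kcal/mol barrier at B3LYP-D3(BJ)/def2-SVP in the gas phase, in electronic energy, above the complex of the two partners. Beside it I put a 14.3 kcal/mol barrier at ωB97M-V/def2-TZVP//B3LYP-D3(BJ)/def2-SVP in the gas phase, in electronic energy, above the complex of the two partners.

Which of the two new bonds has come further at that point? C6-C1 is further along than O2-C9 at the transition state. Do they change together or one after the other along the whole stretch? Along the path O2-C9 lags behind C6-C1. Along the path the bonds change in one stage.

I turn to C6-C1 and O2-C9 once more. At 99% of the stretch of the path in which the bonds change, the electronic energy at B3LYP-D3(BJ)/def2-SVP in the gas phase is 21.4 kcal/mol below the complex of the two partners, with C6-C1 at 1.52 Å (bond order 0.96), O2-C9 at 1.57 Å (0.83).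

The point at 99% of that stretch is not the path's end: its energy stands 6.5 kcal/mol above the minimum at the product end of the path. The step has a -27.9 kcal/mol reaction energy at B3LYP-D3(BJ)/def2-SVP in the gas phase, in electronic energy, between the minima at the two ends of the path. This step's reaction energy is better taken from ωB97M-V/def2-TZVP, which on the same geometries gives -37.8 kcal/mol.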